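Question: how does `CS[C:1]([O:9][CH2:3][CH3:8])=[S:7]` split into `[CH2:8]=[CH2:3]` and `CS[C:1](=[O:9])[SH:7]` in a single step, and what does the step cost?

One bond is made and two bonds are broken. H8-S7 forms, H8-C8 breaks, and C3-O9 breaks. The drawn structures show further adjustments: C8-C3 rises to a double bond, O9-C1 rises to a double bond, and C1-S7 drops to a single bond. The atoms H8, C8, C3, O9, C1 and S7 close a ring of six, so the hydrogen can pass within one molecule. C1 also bears a methylthio group, and C3 is a primary carbon with no substituent beyond C8.

From the structures alone the forecaster expected the thiocarbonyl sulfur to be a soft, polarizable acceptor for the hydrogen, which should make the elimination easier than with a carbonyl oxygen. The methylthio group was expected to ease the carbon-oxygen cleavage, while the plain primary carbon should offer no help from cationic character, placing the barrier toward the top of the range for this kind of elimination. The forecaster also reasoned that the oxygen would already be taking on double-bond character toward C1, so that the carbon-oxygen bond should be stretched past its midpoint, with the hydrogen still partly held by carbon and the transfer to sulfur less complete.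

What does the saddle point look like? The geometry at B3LYP-D3(BJ)/def2-SVP shows H8-S7 at 1.79 Å and H8-C8 at 1.26 Å and C3-O9 at 2.07 Å at the transition state. For the forming bond, the forecast of 1.70 Å for H8-S7 came out 0.09 Å too short, which counts as a hit. For the breaking bond to oxygen, the forecast of 2.05 Å for C3-O9 came out 0.02 Å too short, which counts as a hit.

How far has each bond come? By bond order, C3-O9 has come 65% of the way from its reactant to its product Wiberg bond order, and H8-S7 has come 36% of the way from its reactant to its product Wiberg bond order. For the third bond, H8-C8 has come 41% of the way from its reactant to its product Wiberg bond order. On the comparison that was ventured: the blind forecast that C3-O9 would be further along than H8-S7 at the transition state holds: at the transition state C3-O9 is further along than H8-S7. As to its place on the path, the transition state is central.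

Where does the step end, and what does it cost? Energies are taken at ωB97M-V/def2-SVP on these geometries in the gas phase. This level gives a reaction energy of 19.4 kcal/mol in electronic energy between the separate, relaxed molecules of the two sides at ωB97M-V/def2-SVP//B3LYP-D3(BJ)/def2-SVP in the gas phase. The climb comes out as a barrier of 47.1 kcal/mol in electronic energy above the reactant at its lowest located minimum at ωB97M-V/def2-SVP//B3LYP-D3(BJ)/def2-SVP in the gas phase. On the height, the blind forecast of 36.0 kcal/mol for the barrier in electronic energy above the reactant at its lowest located minimum at ωB97M-V/def2-SVP//B3LYP-D3(BJ)/def2-SVP in the gas phase came out 11.1 kcal/mol too low.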